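`c1cncc(-c2cccc([C:4]3=[CH:3][C:7](=[O:6])[C:2](=[O:5])[O:1]3)c2)c1`

Two bonds have to break, O1-C2 and C2-C7, in the step drawn here: `c1cncc(-c2cccc([C:4]3=[CH:3][C:7](=[O:6])[C:2](=[O:5])[O:1]3)c2)c1>>c1cncc(-c2cccc([C:4]([CH:3]=[C:7]=[O:6])=[O:1])c2)c1.[C-:2]#[O+:5]`. The step drawn here, read from left to right, is a loss of carbon monoxide from a furan-2,3-dione to an alpha-oxoketene.

The ring of the dione has five members. O1 is the ring oxygen, bonded to C2 and C4. C2 and C7 are neighbours, each with its own oxygen drawn double: O5 on C2, O6 on C7. C3 carries hydrogen, and C4 carries the aryl group with its pyridine ring.

O1-C2 and C2-C7 share the atom C2, and both must go for carbon monoxide to leave. That small molecule holds C2 and O5 alone. O1 and O6 stay with the fragment that keeps C3, C4, C7 and the aryl group. No new bond joins atoms that were apart. In the drawn product, O1-C4 rises to a double bond, C7-C3 rises to a double bond, C2-O5 rises to a triple bond and C3-C4 drops to a single bond.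

The bonds to follow along the path are O1-C2 and C2-C7, and the bond orders are of Wiberg's kind, in the IAO basis. For the heights on the way, energies are given in electronic energy at B3LYP-D3(BJ)/def2-SVP in the gas phase, unless something else is named, and a barrier is counted from the minimum at the reactant end of the path.

Do O1-C2 and C2-C7 break at one moment, or one after the other? Along the path O1-C2 changes before C2-C7. Taking each bond by itself, O1-C2 reaches half of its change at 26% of the stretch of the path in which the bonds change, and C2-C7 reaches half of its change at 43% of that stretch.

Where does the transition state lie? The transition state comes at 49% of that stretch. Judged by how far the bond changes have come, the transition state is late. Look at O1-C2 and C2-C7 once more: at 50% of the stretch of the path in which the bonds change the electronic energy at B3LYP-D3(BJ)/def2-SVP in the gas phase is 28.3 kcal/mol above the minimum at the reactant end of the path, with O1-C2 at 2.08 Å (bond order 0.24), C2-C7 at 2.09 Å (0.35).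

How high does the path go? The calculation finds a barrier of 28.3 kcal/mol in electronic energy above the minimum at the reactant end of the path at B3LYP-D3(BJ)/def2-SVP in the gas phase. Beside it stands a barrier of 28.0 kcal/mol in electronic energy above the minimum at the reactant end of the path at ωB97M-V/def2-TZVP//B3LYP-D3(BJ)/def2-SVP in the gas phase.

Then O1-C2 and C2-C7 are the bonds to read again: at 99% of the stretch of the path in which the bonds change the electronic energy at B3LYP-D3(BJ)/def2-SVP in the gas phase is 23.2 kcal/mol above the minimum at the reactant end of the path, with O1-C2 at 2.48 Å (bond order 0.07), C2-C7 at 2.71 Å (0.05).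

The point at 99% of that stretch is not the path's end: its energy stands 4.3 kcal/mol above the minimum at the product end of the path. The step as drawn comes with an 18.9 kcal/mol reaction energy in electronic energy between the minima at the two ends of the path at B3LYP-D3(BJ)/def2-SVP in the gas phase.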